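How much of the six-membered ring has come apart by the time the two new carbon-carbon bonds are on their way? The step as drawn is `CC[c:5]1nc[cH:7][n:6][n:8]1.c1coc(C[C:1]#[CH:9])n1>>CC[c:5]1nc[cH:7][cH:9][c:1]1Cc1ncco1.[N:6]#[N:8]`. The step drawn here, read from left to right, is a Diels-Alder reaction of a triazine or pyridazine with an alkyne in which dinitrogen leaves in the same kinetic step. From the saddle point the path followed at this level leads down to the aromatic ring and dinitrogen and passes the bicyclic adduct's geometry without stopping at a minimum. Partner A is `CC[c:5]1nc[cH:7][n:6][n:8]1`, which bears C5, N6, C7 and N8, and partner B is `[CH:9]#[C:1]Cc1ncco1`, which bears C1 and C9.

The drawing comes first. The ring of partner A runs from C5 through a ring nitrogen, a ring carbon with its hydrogen, C7, N6 and N8 back to C5, so C5 and C7 face each other across it. C5 carries the ethyl group and C7 a hydrogen. In partner B, C1 carries the methylene group joined to the five-membered ring, and the terminal carbon C9 carries a hydrogen. Two bonds form, C5-C1 and C7-C9, and two break, C5-N8 and N6-C7, which leaves N6 and N8 bonded to each other as dinitrogen. Two things have to be known. How close have the new partners in each bond come at the saddle point, and have the ring bonds stretched by then?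

The saddle point, with a single imaginary frequency of 502i cm-1, shows C5-C1 at 2.31 Å and C7-C9 at 2.08 Å and C5-N8 at 1.39 Å and N6-C7 at 1.38 Å at the transition state. For comparison, the path opens with a C5-N8 distance of 1.34 Å at the reactant end of the path and an N6-C7 distance of 1.33 Å.

A distance alone leaves open how far each bond has changed, and a bond order is the measure to ask for. Bond orders are Wiberg bond orders in the IAO basis and charges are IAO charges, at B3LYP-D3(BJ)/def2-SVP. In the ring, C5-N8 stands at 15% of its change in bond order at the transition state, and N6-C7 stands at 17% of its change in bond order. For the new bonds, C5-C1 stands at 22% of its change in bond order, and C7-C9 stands at 27% of its change in bond order.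

What is the sequence along the path? Along the path C5-N8 lags behind C7-C9, and along the path N6-C7 lags behind C5-C1. Do the two ring bonds keep pace with each other? Along the path N6-C7 and C5-N8 change together. Where does the saddle point lie between the two ends? The four forming and breaking bonds have made 20% of their change in bond order on average at the transition state, and this is an early transition state. Is there a resting place on the way? The path runs in two stages through a single transition state, with no minimum between them.

Which partner gives electrons? Partner B has given up 0.04 e of charge at the transition state, and partner A has taken up 0.04 e of charge at the transition state. And the frontier orbitals of the two partners? The gap from the HOMO of partner A to the LUMO of partner B at B3LYP-D3(BJ)/def2-SVP, 6.1 eV, is larger than the gap from the HOMO of partner B to the LUMO of partner A at B3LYP-D3(BJ)/def2-SVP, 4.8 eV.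

How high is the climb? The level is ωB97M-V/def2-TZVP//B3LYP-D3(BJ)/def2-SVP in the gas phase, the energies are given in free energy (low modes after Grimme, 1 atm) and a barrier is counted from the complex of the two partners, unless something else is named. The calculation gives a barrier that comes to 32.9 kcal/mol above the complex of the two partners, in free energy (low modes after Grimme, 1 atm) at ωB97M-V/def2-TZVP//B3LYP-D3(BJ)/def2-SVP in the gas phase.

What does bending each partner into shape cost, in electronic energy? The 20.7 kcal/mol of electronic energy to distort partner A, the 15.3 kcal/mol of electronic energy to distort partner B and the electronic interaction energy of -16.5 kcal/mol between them add up to the barrier of 19.5 kcal/mol in electronic energy above the separated molecules at B3LYP-D3(BJ)/def2-SVP in the gas phase.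

Where does the step end? The path closes with a reaction energy that comes to -95.7 kcal/mol between the minima at the two ends of the path, in free energy (low modes after Grimme, 1 atm) at ωB97M-V/def2-TZVP//B3LYP-D3(BJ)/def2-SVP in the gas phase.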